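Which bonds have to be made and broken in `[CH2:4]=[S+:1][O-:3].C=CC(=O)[CH:7]=[CH2:6]>>C=CC(=O)[C@@H:7]1[CH2:4][S:1][O:3][CH2:6]1`? Two bonds must form: C4-C7 and O3-C6. C4-S1, a double bond in the left-hand partner, drops to a single bond, and C7-C6, a double bond of the ketone, drops to a single bond in the same step. S1-O3 is drawn single on both sides of the arrow. No bond is drawn as breaking outright.

Which atoms of each partner take part? In the left-hand partner, C4 is a methylene carbon double-bonded to S1. S1 carries the formal plus charge and O3 the formal minus charge, so the chain of C4, S1 and O3 offers a carbon at one end and an oxygen at the other. The right-hand partner is a ketone with a vinyl group on each side of the carbonyl. One of these vinyl groups reacts: C7 is its carbon attached to the carbonyl carbon, and C6 is its terminal methylene carbon. The other vinyl group and the carbonyl stand unchanged in the product.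

Which end meets which carbon? As drawn, the carbon end C4 joins C7, next to the carbonyl, and the oxygen end O3 joins the terminal carbon C6. The new ring runs from C7 through C4, S1, O3 and C6 back to C7, so S1 is bonded to C4 and O3, and O3 is bonded to S1 and C6. The product carries no formal charges. C7 now bears a hydrogen, the carbonyl side chain, C4 and C6, and it is a stereocentre as drawn.

What shape does the saddle point take? There the reacting atoms form a ring of five atoms, and the arrangement is exo, with the ketone's carbonyl group s-cis to the reacting C7-C6 double bond.

How high is the barrier to that saddle point? Each number in a solvent rests on single points at the gas-phase geometries, in electronic energy at B3LYP-D3(BJ)/def2-SVP, and is set against the gas phase; the barrier is counted from the complex of the two partners; up to 0.5 kcal/mol counts as about the same. For this ring closure the calculation finds a barrier of 15.4 kcal/mol in the gas phase.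

With the conductor-like model, acetonitrile lowers the barrier by 1.1 kcal/mol; toluene lowers it by 0.6 kcal/mol. With SMD, acetonitrile lowers the barrier by 2.4 kcal/mol; toluene lowers it by 1.7 kcal/mol. Between the conductor-like model and SMD the barrier differs most for acetonitrile: by 1.3 kcal/mol, SMD's being the lower.

The charges are IAO charges. The labelled atoms are the methylene carbon C4, the sulfur S1 and the oxygen O3 of one partner and the vinyl carbons C7 and C6 of the other; at them C4-C7 and O3-C6 form, C4-S1 and C7-C6 each drop to a single bond, and S1-O3 is drawn single on both sides. At the transition state the labelled atoms bear 0.48 e less charge, signs aside, than at the reactant end of the path. Take 100 steps computed alike whose labelled atoms bear over 0.10 e less charge, signs aside, at the transition state: acetonitrile in the conductor-like model lowers the barrier in 30 of them, leaves it about the same in 35 and raises it in 35; this step is among the 30 with the lower barrier; in SMD acetonitrile lowers this step's barrier. This step's gas-phase barrier is better taken from ωB97M-V/def2-TZVP, which on the same geometries gives 22.4 kcal/mol.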